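`C[C:8](Cl)=[C:9]=O.FC(F)[CH:2]=[O:4]`

Bonds to make and break, by label: the atoms to track are C8, C9, C2 and O4 in `C[C:8](Cl)=[C:9]=O.FC(F)[CH:2]=[O:4]>>C[C@@:8]1(Cl)[C:9](=O)[O:4][C@@H:2]1C(F)F`. The step drawn here, read from left to right, is a [2+2] cycloaddition of a ketene with a carbonyl compound to a beta-lactone.

The ketene is `C[C:8](Cl)=[C:9]=O`, methylchloroketene. Its C8 carries a methyl group and a chlorine and is double-bonded to C9. C9 has two neighbours, C8 and an unlabelled oxygen, and both are joined to it by double bonds. The carbonyl compound is `[O:4]=[CH:2]C(F)F`, difluoroacetaldehyde. Its C2 carries one hydrogen and a difluoromethyl group and is double-bonded to O4, and O4 has no other neighbour. Neither molecule has a ring, and neither has a formal charge as drawn.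

Two bonds form between the molecules. C8-C2 is a new carbon-carbon bond, joining the ketene carbon that bears the methyl group and the chlorine to the aldehyde carbon. C9-O4 is a new carbon-oxygen bond, joining the ketene's carbonyl carbon to the aldehyde oxygen. No bond breaks outright. C8-C9 drops to a single bond, and C2-O4 drops to a single bond. The double bond from C9 to the unlabelled oxygen stays as drawn.

What is new in the product is a four-membered ring of C8, C2, O4 and C9, with no atom lost from either molecule. C8 now bears the methyl group, the chlorine, C9 and C2. C2 now bears its hydrogen, the difluoromethyl group, O4 and C8. C9 is a carbonyl carbon in the ring, bonded to O4. C8 and C2 are both stereocentres, each drawn with a defined configuration.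

Barriers from the separated molecules, in electronic energy, in the gas phase, on geometries optimised at B3LYP-D3(BJ)/def2-SVP. This step's barrier reads 20.7 kcal/mol at B3LYP-D3(BJ)/def2-SVP and 25.2 kcal/mol at B3LYP-D3(BJ)/def2-TZVP, a move by +4.5 kcal/mol. In its class, 357 steps computed alike, the same change comes to +3.0 kcal/mol in the median and to between +2.2 kcal/mol and +4.1 kcal/mol in eight of ten: this step lies over the upper end of that span. Add the class's median to a barrier at B3LYP-D3(BJ)/def2-SVP: in eight of ten or more of these steps the sum lay within 1.1 kcal/mol of the barrier at B3LYP-D3(BJ)/def2-TZVP; on a next step of the class allow for as much. This step's own sum, 23.7 kcal/mol, misses its barrier at B3LYP-D3(BJ)/def2-TZVP by 1.5 kcal/mol: more than the allowance.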